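`C[C:7](C)=[C:6]=O.C[C:9]#[CH:4]`

What does it take, bond by bond, to make C7-C4 and C6-C9 in `C[C:7](C)=[C:6]=O.C[C:9]#[CH:4]>>C[C:7]1(C)[C:6](=O)[C:9](C)=[CH:4]1`, and what barrier stands in front of that step?

As drawn, from left to right, this step is a [2+2] cycloaddition of a ketene with an alkyne to a cyclobutenone.

C7-C4 and C6-C9 are the two bonds that form, and each links a carbon of one molecule to a carbon of the other. C7-C6 drops to a single bond, and C9-C4 drops to a double bond. C7 and C6 remain bonded, as do C9 and C4, so nothing on the list of changes breaks apart.

The reacting atoms are four carbons, two from each molecule. The ketene is a chain of three heavy atoms at its core: C7, C6 and an oxygen. C7 bears two methyl groups and is doubly bonded to C6. C6 carries two double bonds, one to C7 and one to the oxygen, and bears nothing else. The alkyne has its triple bond between C9 and C4. C9 bears one methyl group, and C4 bears one hydrogen.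

The pairing as drawn links the carbonyl carbon C6 to the methyl-bearing alkyne carbon C9, and the dimethyl-substituted carbon C7 to the hydrogen-bearing alkyne carbon C4. The oxygen takes part in neither new bond, and its double bond to C6 is drawn on both sides of the arrow.

New in the product is a four-membered carbon ring, which holds a ketone at C6 and a double bond between C9 and C4, with C7 as a ring carbon bonded to four carbons.

Counted from the separated molecules; in this class two molecules meet at the saddle point; all at B3LYP-D3(BJ)/def2-SVP, geometries and harmonic frequencies too, as ideal gases at 298.15 K and 1 atm each. Added here are the changes in zero-point energy and thermal enthalpy and the entropy term, which is minus the temperature times the change in entropy. This reaction's barrier: 22.9 kcal/mol in electronic energy, 34.4 kcal/mol in free energy; the correction is +11.5 kcal/mol. The entropy term alone comes to +11.8 kcal/mol: at the saddle point two molecules move as one unit, and free motion has turned into vibration. 70 reactions of the class are counted: their median correction is +11.9 kcal/mol, and four of five run from +10.2 kcal/mol to +13.6 kcal/mol; here it lies inside that range. A margin of 1.7 kcal/mol around the electronic barrier plus 11.9 kcal/mol took in at least four in five of these reactions: keep it for a further reaction. Here: 34.8 kcal/mol by the sum, 34.4 kcal/mol by the calculation: 0.4 kcal/mol apart, inside the margin.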